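`[N-:1]=[N+:4]=[O:6].C1COC(C[C:7]#[CH:3])O1`

I look at the drawing first. The alkyne is terminal: C3 carries a hydrogen, and C7 carries a methylene group. That methylene leads on to a five-membered ring holding two oxygens. The other partner is a three-atom chain, with the negative formal charge on N1, the positive one on N4, and O6 at the far end. I write the step out: `[N-:1]=[N+:4]=[O:6].C1COC(C[C:7]#[CH:3])O1>>C1COC(C[c:7]2[n:1][n:4][o:6][cH:3]2)O1`. The step drawn here, read from left to right, is a 1,3-dipolar cycloaddition of nitrous oxide to an alkyne. N1-C7 forms and O6-C3 forms. I count the new ring: five atoms, namely N1, N4, O6, C3 and C7.

I turn to what a forecaster expected from these structures. The forecaster reasoned that this dipole was very stable, linear and weakly polarizable. It reasoned that bending the dipole would be costly. The alkyne would have to bend as well. The forecaster expected a barrier above those of activated dipoles with alkynes. Two new single bonds should replace two pi bonds. The forecaster argued that the ring would gain some delocalization. It reasoned that the weak nitrogen-oxygen bond in the ring would hold the release back. The dipole would also give up considerable stabilization. The forecaster concluded that the step should be clearly downhill yet moderate in size.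

I fix the terms now: the level is ωB97M-V/def2-TZVP//B3LYP-D3(BJ)/def2-SVP in the gas phase, the energies are given in electronic energy and a barrier is counted from the separated molecules, unless something else is named. The calculation gives a barrier that comes to 28.6 kcal/mol above the separated molecules, in electronic energy at ωB97M-V/def2-TZVP//B3LYP-D3(BJ)/def2-SVP in the gas phase. On the height of that climb, the blind forecast of 27.0 kcal/mol for the barrier in electronic energy above the separated molecules at ωB97M-V/def2-TZVP//B3LYP-D3(BJ)/def2-SVP in the gas phase was 1.6 kcal/mol too low, which counts as a hit.

Next I keep the geometries and change the method. The barrier in electronic energy above the separated molecules in the gas phase, always with the saddle point and the minima on both sides as optimised at B3LYP-D3(BJ)/def2-SVP, comes to 23.6 kcal/mol at B3LYP-D3(BJ)/def2-SVP, 27.2 kcal/mol at M06-2X/6-31G(d), 26.0 kcal/mol at PBE0-D3(BJ)/def2-TZVP, 28.9 kcal/mol at ωB97X-D/6-311+G(d,p) and 28.6 kcal/mol at ωB97M-V/def2-TZVP. I measure each method against the one that made the geometries. With B3LYP-D3(BJ)/def2-SVP as the reference, M06-2X/6-31G(d)//B3LYP-D3(BJ)/def2-SVP gives a barrier, counted from the separated molecules, that is 3.6 kcal/mol higher, in electronic energy in the gas phase. I take the next one. With B3LYP-D3(BJ)/def2-SVP as the reference, PBE0-D3(BJ)/def2-TZVP//B3LYP-D3(BJ)/def2-SVP gives a barrier, counted from the separated molecules, that is 2.4 kcal/mol higher, in electronic energy in the gas phase. One remains. With B3LYP-D3(BJ)/def2-SVP as the reference, ωB97X-D/6-311+G(d,p)//B3LYP-D3(BJ)/def2-SVP gives a barrier, counted from the separated molecules, that is 5.3 kcal/mol higher, in electronic energy in the gas phase.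

Now I surround the molecules with a continuum. The barrier, counted from the separated molecules, rises by 1.9 kcal/mol on the way from the gas phase into a conductor-like polarizable continuum model of acetonitrile, at B3LYP-D3(BJ)/def2-SVP, in electronic energy. I make a second swap. The barrier, counted from the separated molecules, moves by 0.8 kcal/mol on the way from the gas phase into the SMD (solvation model based on density) continuum model of acetonitrile, at B3LYP-D3(BJ)/def2-SVP, in electronic energy: the two values count as about the same. I try the other solvent too: the barrier, counted from the separated molecules, moves by 0.0 kcal/mol on the way from the gas phase into the SMD (solvation model based on density) continuum model of toluene, at B3LYP-D3(BJ)/def2-SVP, in electronic energy: the two values count as about the same.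

Where does the step lead? The path ends with a reaction energy that comes to -43.6 kcal/mol between the minima at the two ends of the path, in electronic energy at ωB97M-V/def2-TZVP//B3LYP-D3(BJ)/def2-SVP in the gas phase. The calculation also shows a reaction energy that comes to -42.4 kcal/mol between the minima at the two ends of the path, in electronic energy at B3LYP-D3(BJ)/def2-SVP in the gas phase. I note a reaction energy that comes to -46.2 kcal/mol between the separate, relaxed molecules of the two sides, in electronic energy at ωB97M-V/def2-TZVP//B3LYP-D3(BJ)/def2-SVP in the gas phase. The blind forecast of -30.0 kcal/mol for the reaction energy in electronic energy between the separate, relaxed molecules of the two sides at ωB97M-V/def2-TZVP//B3LYP-D3(BJ)/def2-SVP in the gas phase was 16.2 kcal/mol too high.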